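The substrate and the phthalimide oxyl are drawn as `[C@@H:3]1(n2nc(CC)c3c(ncnc32)N)[C@H](O)[C@H](O)[C@@H](CO)O1.c1cccc2C([N:4]([O:9])C(c21)=O)=O>>n1c2c(c(N)nc1)c(CC)nn2[C:3]1O[C@H](CO)[C@H]([C@H]1O)O.C1(=O)c2c(C(=O)[N:4]1[OH:9])cccc2`. In the substrate, C3 belongs to a five-membered sugar ring and bears H3, the ring oxygen and a nitrogen of the fused bicyclic base. In the phthalimide oxyl, O9 sits on N4 and carries no hydrogen. On the product side, C3 has lost H3 and O9 bears it: C3-H3 breaks and H3-O9 forms. This is a hydrogen atom transfer to the phthalimide N-oxyl radical.

The forecaster saw the structures, the changing bonds, the method and what was asked, and no number. The forecaster reasoned that the lone pair of the ring oxygen should stabilise the developing radical at C3. It expected the nitrogen of the base to add some delocalisation into the heteroaromatic system. The forecaster judged that C3-H3 should therefore be noticeably weaker than an ordinary tertiary bond, and that its strength should come close to that of the oxygen-hydrogen bond formed in the hydroxyl imide. Such a balance should leave the step near thermoneutral. Partial charge transfer from an electron-rich carbon to the electron-poor oxyl was expected to help at the transition state. The inductive pull of the neighbouring hydroxyl group and of the heterocycle would offset part of that help. The furanose ring would also have to flatten somewhat at C3, and the base would hinder the approach. The forecaster assumed that some binding between the two partners might be lost at the saddle point, and that this loss would raise the barrier. For a near thermoneutral transfer the transition state should be nearly central. Both bonds to H3 were expected to be stretched there, with H3-O9 the shorter of the two. It concluded with one value for the barrier and one length for each of these two bonds.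

Behind the geometries and energies stands the neural network potential OrbMol v2. The potential approximates ωB97M-V with def2-TZVPD. A small network taught on like steps at the potential's target DFT level corrected each electronic energy. Barriers count from the partners' complex, as gas-phase electronic energy. The calculation gives the step a 21.2 kcal/mol barrier. The blind forecast of 13.5 kcal/mol for the barrier lies 7.7 kcal/mol under the calculated value. The same calculation assigns the step a 9.2 kcal/mol reaction energy, from one end of the path to the other, with the products still together as one complex. At this level, and from complex to complex, the step is more uphill than the near thermoneutral one that the forecaster expected. The barrier counts from a single conformer and arrangement of the partners, and a lower one may exist.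

Next come the geometries. Within the oxyl fragment, the optimised structures show N4-O9 at 1.25 Å at the path's start, N4-O9 at 1.32 Å in the transition structure and N4-O9 at 1.36 Å at the path's product end. On the carbon side, the structures show C3-H3 of length 1.09 Å at the reactant end and C3-H3 at 1.29 Å in the transition structure. The guess of 1.30 Å for C3-H3 is 0.01 Å longer than the calculated value. On the oxygen side, the computed structures have H3-O9 of length 0.98 Å in the path's last minimum and H3-O9 at 1.25 Å at the saddle point. The forecast of 1.21 Å for H3-O9 is 0.04 Å shorter than the calculated value. Electronic energies contain no zero-point energy, while a hydrogen moves in this step. The drawing leaves out a hydrogen bond from a hydroxyl hydrogen that stays on its atom to a carbonyl oxygen (two bonds from N4), present at the saddle point and at the end.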